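`CO[C:9](=[O:6])[N-:1][N+:8]#[C:4]c1ccc(C(F)(F)F)cc1>>CO[c:9]1[o:6][c:4](-c2ccc(C(F)(F)F)cc2)[n:8][n:1]1`

`COC(OC)[C:4]#[N+:8][N-:1][C:9](OC)=[O:6]>>COC(OC)[c:4]1[o:6][c:9](OC)[n:1][n:8]1`

As drawn, from left to right, either reaction is a ring closure of an N-acyl nitrile imine to a 1,3,4-oxadiazole.

The reacting chain is the same in the 4-(trifluoromethyl)phenyl member and in the dimethoxymethyl member. Each reactant is an open chain. A methoxy group stands on the carbonyl carbon C9, which carries the carbonyl oxygen O6 and is bonded to N1. N1 bears the formal negative charge and is bonded to N8, and N8 bears the formal positive charge and is joined by a triple bond to C4. The reaction as drawn joins the two ends of this chain. The new bond is C4-O6, and it closes a ring through N8, N1 and C9. No bond breaks as drawn, and both formal charges are gone from the products. C9-O6 drops to a single bond. N1-C9 rises to a double bond in the drawn ring. C4-N8, a triple bond in the reactant, stands as a double bond in the ring.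

The one group that is changed stands directly on C4, an atom that gains a bond. In the 4-(trifluoromethyl)phenyl member it is a benzene ring, attached to C4 through one ring carbon, with the trifluoromethyl group on the ring carbon opposite. In the dimethoxymethyl member it is a single carbon attached to C4, bearing two methoxy groups and one hydrogen. Each product is a five-membered oxadiazole. The methoxy group remains on C9, and the changed group remains on C4.

No lower barrier is named where the two lie within 1.0 kcal/mol; every barrier below is computed at B3LYP-D3(BJ)/def2-SVP in the gas phase; either member's barrier starts from the reactant at its lowest located minimum; both kinds of energy rest on the geometries computed at B3LYP-D3(BJ)/def2-SVP, and the harmonic frequencies are computed there too; to get the zero-point-corrected energy, the harmonic vibrations' zero-point energy is added to the electronic energy.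

In electronic energy, the 4-(trifluoromethyl)phenyl member has a barrier of 9.2 kcal/mol and the dimethoxymethyl member one of 12.2 kcal/mol, a gap of 3.0 kcal/mol with the 4-(trifluoromethyl)phenyl member as the lower.

The barriers in the zero-point-corrected energy are 8.9 kcal/mol for the 4-(trifluoromethyl)phenyl member and 11.6 kcal/mol for the dimethoxymethyl member: the 4-(trifluoromethyl)phenyl member has the lower barrier, by 2.7 kcal/mol.

The barriers move by -0.3 kcal/mol for the 4-(trifluoromethyl)phenyl member and by -0.6 kcal/mol for the dimethoxymethyl member between electronic energy and the zero-point-corrected energy; the gap, the dimethoxymethyl member's barrier less the 4-(trifluoromethyl)phenyl member's, goes from +3.0 kcal/mol to +2.7 kcal/mol: a move of 0.3 kcal/mol.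

Among 56 counted pairs that 53 reactions of the class form, 0.4 kcal/mol is the median size of a barrier's move and 0.1 kcal/mol that of a gap's; eight of ten gaps move by 0.1 kcal/mol or less; counted over the 28 pairs whose gap is called in electronic energy: the same order in the zero-point-corrected energy in 28, the other order in none, too close to call in none; this pair is among those counted.

If a further pair of this class is in question, the gap in electronic energy carries over to the zero-point-corrected energy as it is, within 0.1 kcal/mol in eight cases of ten; a single barrier is another matter: its median move, 0.4 kcal/mol, is at least twice the gap's, 0.1 kcal/mol; none of these numbers says how accurate the harmonic treatment is.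

Worked on this pair: a move of 0.3 kcal/mol, beyond the allowance of 0.1 kcal/mol; and the order stands: the lower barrier is the 4-(trifluoromethyl)phenyl member's in electronic energy and in the zero-point-corrected energy.

How often such an estimate holds was counted on some computed cases of the class; for further cases it may hold less often.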